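Where on its path does the saddle point of `C[C:6](=[O:5])[N:2](c1ccccc1Cl)[SiH3:7]>>C/[C:6]([O:5][SiH3:7])=[N:2]\c1ccccc1Cl` lie, and how does that stand among steps of its class?

Start with the bonds that have to be made and broken: Si7-O5 forms and Si7-N2 breaks. Those are the two bonds that appear or vanish as drawn. Two further bonds change their order: N2-C6 rises to a double bond, and C6-O5 drops to a single bond. The reactant is `CC(=O)N([SiH3])c1ccccc1Cl` and the product is `C/C(=N\c1ccccc1Cl)O[SiH3]`. The step drawn here, read from left to right, is a 1,3-shift of a silyl group from nitrogen to oxygen.

Now take the atoms one at a time, the way you do with a drawing in front of you. Begin at N2 in the reactant. It carries three groups: the silyl group through Si7, the carbonyl carbon C6, and a phenyl ring. That ring has a chlorine atom on the ring carbon next to the one bonded to N2, an ortho position. N2 is an amide nitrogen with no hydrogen on it. C6 carries a methyl group, a double bond to O5 and a single bond to N2, which makes it the carbon of an acetyl group on nitrogen. Si7 bears three hydrogens, and N2 is its fourth neighbour. O5 has C6 as its one neighbour.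

Now read the product the same way. Si7 still bears its three hydrogens, and its fourth neighbour is now O5. O5 has two neighbours, C6 and Si7. C6 keeps its methyl group and stays bonded to both O5 and N2, but the double bond now runs to N2. N2 has two neighbours, C6 and the ring carbon of the chlorophenyl group. The ring and its chlorine atom stand as they did in the reactant.

The two structures hold the same atoms: one molecule goes in, one comes out, and no other reagent is drawn. N2, C6 and O5 make a chain with C6 in the middle, and Si7 starts on one end of that chain and finishes on the other. The question for the path is how much of the change in Si7-O5 and Si7-N2 has been made at the saddle point.

Counted from the minimum at the reactant end of the path, the energies are electronic, at B3LYP-D3(BJ)/def2-SVP in the gas phase; how far a bond has come is measured by the share made of its change in Wiberg bond order from end to end of the path. 13.5 kcal/mol up to the saddle point, +3.3 kcal/mol from end to end of the path. At the saddle point Si7-O5 measures 1.94 Å (bond order 0.44) and Si7-N2 measures 2.04 Å (bond order 0.45). The 120 steps of its class, computed alike, have a median of 51% for how far the two forming and breaking bonds have come at the saddle point, and eight of ten lie between 48% and 55%; here it is 52% on the mean: this step lies inside that span. Up to a reaction energy of +4.6 kcal/mol, their median, these steps make up the less uphill half, with saddle points at a median of 49%; the other half at 52%: 3 points apart, the less uphill half the less far along, but step by step the tie is weak (a correlation of +0.49 between reaction energy and progress; under +0.50): in this class the two halves do not part clearly; this step is of the less uphill half. Beside two other classes computed alike, from the most downhill on, each with its median reaction energy and the median of how far the bonds have come at its saddle points: 383 steps of the kind a 1,3-dipolar cycloaddition of an azimine to an alkyne: -50.3 kcal/mol, 30%; 56 steps of the kind a 1,3-dipolar cycloaddition of a nitrile oxide to a carbonyl group: -28.4 kcal/mol, 30%; this step's own class, 120 steps: +4.6 kcal/mol, 51%. Eight of ten or more of the steps of this step's class keep within 4 points of its median; allow for as much on a next step of the class.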